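Notes on this step, for later me. The drawn reaction: `C[C:6]1=[N+:5]([O-:4])CCC1.C/[CH:7]=[CH:8]/CO>>C[C@:6]12CCC[N:5]1[O:4][C@@H:7](C)[C@@H:8]2CO`. On the left, C6 carries a methyl group and sits in a five-membered ring with N5; N5 carries O4, with a formal plus charge on N5 and a formal minus charge on O4. On the alkene, C7 carries a methyl group and C8 a hydroxymethyl group, the two trans across the double bond, and each of these carbons keeps one hydrogen. As drawn, from left to right, this step is a 1,3-dipolar cycloaddition of a nitrone to an alkene.

Reading across to the right side: C6-C8 forms and O4-C7 forms. C6-N5 drops to a single bond, and C8-C7 drops to a single bond. A new ring closes through C6, C8, C7, O4 and N5, five atoms, and it shares the C6-N5 bond with the old ring. The neighbours of C6 in the product are the methyl carbon, a ring carbon, N5 and C8, with no hydrogen left on it.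

Between the two sides lies a saddle point with the reacting atoms in a ring of five atoms, and it is endo, with the methyl group on the alkene as the reference group. That saddle point and the minima on both sides were optimised at B3LYP-D3(BJ)/def2-SVP, and each other level below is a single point on those geometries.

Open for me: how high is the barrier at each level, what is the reaction energy at each level, and by how much does each barrier differ from the one at the geometry's own level?

The level is B3LYP-D3(BJ)/def2-SVP in the gas phase, the energies are given in electronic energy and a barrier is counted from the separated molecules, unless something else is named. For the barrier, the calculation gives a barrier that comes to 12.7 kcal/mol in electronic energy above the separated molecules at B3LYP-D3(BJ)/def2-SVP in the gas phase. The first single point yields a barrier that comes to 23.4 kcal/mol in electronic energy above the separated molecules at B3LYP/6-31G(d)//B3LYP-D3(BJ)/def2-SVP in the gas phase. The next one comes out with a barrier that comes to 17.0 kcal/mol in electronic energy above the separated molecules at ωB97X-D/6-311+G(d,p)//B3LYP-D3(BJ)/def2-SVP in the gas phase. Keeping that functional and changing the basis set leads to a barrier that comes to 19.5 kcal/mol in electronic energy above the separated molecules at ωB97X-D/def2-TZVP//B3LYP-D3(BJ)/def2-SVP in the gas phase. The last single point has a barrier that comes to 17.2 kcal/mol in electronic energy above the separated molecules at ωB97M-V/def2-TZVP//B3LYP-D3(BJ)/def2-SVP in the gas phase.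

Now the reaction energies, in the same order of levels. The starting entry is a -28.0 kcal/mol reaction energy in electronic energy between the separate, relaxed molecules of the two sides at B3LYP-D3(BJ)/def2-SVP in the gas phase. The first single point yields a -18.1 kcal/mol reaction energy in electronic energy between the separate, relaxed molecules of the two sides at B3LYP/6-31G(d)//B3LYP-D3(BJ)/def2-SVP in the gas phase. Then comes a -29.4 kcal/mol reaction energy in electronic energy between the separate, relaxed molecules of the two sides at ωB97X-D/6-311+G(d,p)//B3LYP-D3(BJ)/def2-SVP in the gas phase. The change of basis set brings a -27.2 kcal/mol reaction energy in electronic energy between the separate, relaxed molecules of the two sides at ωB97X-D/def2-TZVP//B3LYP-D3(BJ)/def2-SVP in the gas phase. The last entry is a -32.8 kcal/mol reaction energy in electronic energy between the separate, relaxed molecules of the two sides at ωB97M-V/def2-TZVP//B3LYP-D3(BJ)/def2-SVP in the gas phase.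

Back to the barrier, and to the differences from the geometry's own level, taken in the order used above. In electronic energy in the gas phase, the change from B3LYP-D3(BJ)/def2-SVP to B3LYP/6-31G(d)//B3LYP-D3(BJ)/def2-SVP raises the barrier, counted from the separated molecules, by 10.7 kcal/mol. Next, in electronic energy in the gas phase, the change from B3LYP-D3(BJ)/def2-SVP to ωB97X-D/6-311+G(d,p)//B3LYP-D3(BJ)/def2-SVP raises the barrier, counted from the separated molecules, by 4.3 kcal/mol. Then, in electronic energy in the gas phase, the change from B3LYP-D3(BJ)/def2-SVP to ωB97X-D/def2-TZVP//B3LYP-D3(BJ)/def2-SVP raises the barrier, counted from the separated molecules, by 6.8 kcal/mol. Finally, in electronic energy in the gas phase, the change from B3LYP-D3(BJ)/def2-SVP to ωB97M-V/def2-TZVP//B3LYP-D3(BJ)/def2-SVP raises the barrier, counted from the separated molecules, by 4.5 kcal/mol.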